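At the sight of `C[Si](C)(C)[C:6]1=[CH:2][C:8](=O)[C@@H:4]1C#N>>C[Si](C)(C)/[C:6]([CH:2]=[C:8]=O)=[CH:4]/C#N`, attention goes at once to the four-membered ring on the left. The step drawn here, read from left to right, is an electrocyclic ring opening of a cyclobutenone to a vinylketene. The ring is built from C8, the carbonyl carbon, from C4, which bears the cyano group and a hydrogen, from C6, which bears the trimethylsilyl group, and from C2, which bears a hydrogen. On the right no ring remains: an open chain runs from the oxygen through C8 and C2 to C6, and C4 stands at its outer end with the cyano group. Reading the two sides against each other, C8-C4 breaks, C8-C2 rises to a double bond, C6-C4 rises to a double bond and C2-C6 drops to a single bond.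

The forecaster reasoned that the barrier would depend on how readily the ring opens, on how well the substituents support the growing pi system, and on which way the group on C4 turns. It expected the trimethylsilyl group on C6 to do little beyond a slight help to the growing conjugation. The forecaster judged the cyano group on C4 to be the decisive substituent. It inferred from the product geometry that this group should rotate inward during the opening. An electron-poor acceptor of this kind should profit from that motion, because its empty pi orbital would overlap with the sigma bond as it loosens. That overlap should bring the barrier below that of the unsubstituted ring. The forecaster also expected the carbonyl carbon to help, since partial ketene character would develop on C8. The forecaster concluded that the opening should be easier than that of a simple cyclobutene. The forecaster pictured the breaking bond at the saddle point as stretched but still interacting. The forecaster expected the step to gain conjugation without being strongly exothermic, and it concluded that the transition state should stand midway along the path.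

Three questions now go to the calculation: the height of the climb, the distance between the two carbons that part, and the place of the saddle point on the path. For the energies that come next, energies are given in free energy (harmonic, 1 atm) at ωB97M-V/def2-TZVP//B3LYP-D3(BJ)/def2-SVP in the gas phase, unless something else is named, and a barrier is counted from the minimum at the reactant end of the path. How high is the climb? With the saddle point and the minima on both sides kept as optimised at B3LYP-D3(BJ)/def2-SVP, the barrier in free energy (harmonic, 1 atm) above the minimum at the reactant end of the path in the gas phase comes to 21.3 kcal/mol at B3LYP-D3(BJ)/def2-SVP, 21.5 kcal/mol at B3LYP-D3(BJ)/6-31G(d), 24.2 kcal/mol at PBE0-D3(BJ)/def2-SVP, 25.4 kcal/mol at ωB97X-D/6-311+G(d,p) and 24.4 kcal/mol at ωB97M-V/def2-TZVP. The blind forecast of 25.0 kcal/mol for the barrier in free energy (harmonic, 1 atm) above the minimum at the reactant end of the path at ωB97M-V/def2-TZVP//B3LYP-D3(BJ)/def2-SVP in the gas phase lies 0.6 kcal/mol over the calculated value and counts as a hit. Across the whole step from ring to open chain, the calculation places a reaction energy of -5.7 kcal/mol in free energy (harmonic, 1 atm) between the minima at the two ends of the path at ωB97M-V/def2-TZVP//B3LYP-D3(BJ)/def2-SVP in the gas phase.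

How far have C8 and C4 parted at the top of the climb? The closed ring has C8-C4 at 1.59 Å at the reactant end of the path, and the optimised saddle point has C8-C4 at 2.17 Å at the transition state. The forecast of 2.10 Å for C8-C4 is 0.07 Å shorter than the calculated value and counts as a hit.

The share of charge on the two carbons of the breaking bond is the next point. For that point and for the bond orders behind it, charges are IAO charges and bond orders are Wiberg bond orders in the IAO basis, at B3LYP-D3(BJ)/def2-SVP. The calculation assigns a charge of 0.39 e on C8 at the reactant end of the path and a charge of 0.43 e on C8 at the transition state. The partner carbon receives a charge of -0.20 e on C4 at the reactant end of the path and a charge of -0.28 e on C4 at the transition state.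

The place of the saddle point on the path is read from all the bonds in play. The optimised structure holds a C8-C4 bond order of 0.37 and a C8-C2 bond order of 1.28. Beside these stand a C6-C4 bond order of 1.22 and a C2-C6 bond order of 1.50. C8-C4 stands at 61% of its change in bond order. Along the path the bonds change in one stage. The blind forecast that the transition state would be central does not hold: this is a late transition state.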